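Which bonds between labelled atoms have to be broken, and which made, in `C[C:2]1(C)[C:3](=O)[O:9][C@H:6]1c1cccc([N+](=O)[O-])c1>>C[C:2](C)=[CH:6]c1cccc([N+](=O)[O-])c1.O=[C:3]=[O:9]`? The step drawn here, read from left to right, is a loss of carbon dioxide from a beta-lactone ([2+2] cycloreversion to an alkene). C2-C3 and C6-O9 break. C2-C6 rises to a double bond, and O9-C3 rises to a double bond. Each of these two pairs of atoms is already joined by a single bond in the reactant, so the step links no new pair of atoms.

The reactant, `C[C:2]1(C)[C:3](=O)[O:9][C@H:6]1c1cccc([N+](=O)[O-])c1`, holds one four-membered ring of three carbons and one oxygen. Its ring atoms run C2, C3, O9, C6 and back to C2. C3 is the carbonyl carbon of the lactone: outside the ring it bears a double-bonded oxygen, and inside the ring it is joined to C2 and O9. C2 bears two methyl groups and has no hydrogen. C6 bears one hydrogen and a benzene ring, and it is the one stereocentre drawn in the reactant. That benzene ring carries a nitro group meta to its point of attachment at C6.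

Two separate molecules stand on the product side. The alkene `C[C:2](C)=[CH:6]c1cccc([N+](=O)[O-])c1` has C2 and C6 as its doubly bonded carbons, with the two methyl groups on C2 and the hydrogen and the nitrophenyl ring on C6. C6 is no longer a stereocentre. The other product, `O=[C:3]=[O:9]`, is carbon dioxide, with C3 in the middle, O9 on one side and the carbonyl oxygen of the reactant on the other.

Both levels are run on one set of geometries, from B3LYP-D3(BJ)/def2-SVP; electronic energies in the gas phase are used throughout; a reaction energy is the difference between the separate, relaxed molecules of the two sides. At B3LYP/def2-SVP this step's reaction energy is -16.3 kcal/mol; at B3LYP-D3(BJ)/def2-SVP it is -11.2 kcal/mol: the reaction energy shifts by +5.1 kcal/mol. Among the 172 steps counted for this class, the shift has a median of +4.2 kcal/mol, eight of ten from +3.4 kcal/mol to +4.8 kcal/mol; this step is among those counted and lies over that span. As to a further step of the class, the reaction energy at B3LYP-D3(BJ)/def2-SVP is estimated as the one at B3LYP/def2-SVP plus 4.2 kcal/mol, allowing 0.8 kcal/mol, as far as that span reaches from the median; that margin is on the change of level alone. Applied to this step, the rule turns -16.3 kcal/mol into -12.1 kcal/mol (plus 4.2 kcal/mol); the calculation at B3LYP-D3(BJ)/def2-SVP has -11.2 kcal/mol; 0.9 kcal/mol apart, outside the margin.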